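`O=[C:3]1[C@@H:2]2[C@H](c3nccs3)C[C@@H:4]([CH:6]=[CH:7]2)[O:8]1`

Which groups sit on the reacting atoms? The carbonyl carbon C3 is bonded to C2, and the ring oxygen O8 is bonded to C4, so C3 and O8 make up a lactone bridge. C2 stands next to the ring carbon that carries the thiazolyl group, and C4 stands next to a methylene group. On the other side, the double bond C6-C7 links C4 to C2. The carbocycle of the reactant has six ring atoms.

What does the step do to these atoms? It is drawn as `O=[C:3]1[C@@H:2]2[C@H](c3nccs3)C[C@@H:4]([CH:6]=[CH:7]2)[O:8]1>>O=[C:3]=[O:8].c1csc([C@@H]2C[CH:4]=[CH:6][CH:7]=[CH:2]2)n1`. The step drawn here, read from left to right, is a retro-Diels-Alder loss of carbon dioxide from the bicyclic adduct of a 2-pyrone and an alkene. Two bonds break, C2-C3 and C4-O8. C2-C7 and C4-C6 rise to double bonds, C6-C7 drops to a single bond, and O8-C3 rises to a double bond in the carbon dioxide.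

How high should the barrier be? The forecaster reasoned that carbon dioxide was an extremely stable fragment. That stability was expected to lower the barrier against a loss of ethylene, and the conjugation developing in the diene should help too. The forecaster judged the thiazolyl group a spectator with slight electronic effect.

Where should the step end? The forecaster reasoned that the two very strong pi bonds of carbon dioxide and a conjugated diene should outweigh two single bonds and one carbonyl pi bond. It concluded that the step should run downhill in electronic energy.

What does the calculation say about the climb? Here the level is ωB97M-V/def2-TZVP//B3LYP-D3(BJ)/def2-SVP in the gas phase, energies are told in electronic energy and a barrier is measured from the reactant at its lowest located minimum, save where something else is named. The calculation finds a barrier that comes to 38.8 kcal/mol above the reactant at its lowest located minimum, in electronic energy at ωB97M-V/def2-TZVP//B3LYP-D3(BJ)/def2-SVP in the gas phase. The blind forecast of 33.0 kcal/mol for the barrier in electronic energy above the reactant at its lowest located minimum at ωB97M-V/def2-TZVP//B3LYP-D3(BJ)/def2-SVP in the gas phase was 5.8 kcal/mol too low.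

From where is the climb counted? The path has a starting point of its own, with a barrier that comes to 38.8 kcal/mol above the minimum at the reactant end of the path, in electronic energy at ωB97M-V/def2-TZVP//B3LYP-D3(BJ)/def2-SVP in the gas phase.

What do other levels make of the same geometries? With the saddle point and the minima on both sides kept as optimised at B3LYP-D3(BJ)/def2-SVP, the barrier in electronic energy above the reactant at its lowest located minimum in the gas phase comes to 32.0 kcal/mol at B3LYP-D3(BJ)/def2-SVP, 36.2 kcal/mol at ωB97X-D/6-311+G(d,p), 37.1 kcal/mol at ωB97X-D/def2-TZVP and 38.8 kcal/mol at ωB97M-V/def2-TZVP. Measured against the level of the geometries, from B3LYP-D3(BJ)/def2-SVP to ωB97X-D/6-311+G(d,p)//B3LYP-D3(BJ)/def2-SVP the barrier, counted from the reactant at its lowest located minimum, rises by 4.2 kcal/mol; both barriers are in electronic energy in the gas phase. The second comparison has its own figure: from B3LYP-D3(BJ)/def2-SVP to ωB97X-D/def2-TZVP//B3LYP-D3(BJ)/def2-SVP the barrier, counted from the reactant at its lowest located minimum, rises by 5.1 kcal/mol; both barriers are in electronic energy in the gas phase.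

Where does the step lead? The path closes with a reaction energy that comes to -7.0 kcal/mol between the minima at the two ends of the path, in electronic energy at ωB97M-V/def2-TZVP//B3LYP-D3(BJ)/def2-SVP in the gas phase. Beside it stands a reaction energy that comes to -9.8 kcal/mol between the minima at the two ends of the path, in electronic energy at B3LYP-D3(BJ)/def2-SVP in the gas phase. The separated species show a reaction energy that comes to -3.1 kcal/mol between the separate, relaxed molecules of the two sides, in electronic energy at ωB97M-V/def2-TZVP//B3LYP-D3(BJ)/def2-SVP in the gas phase. The blind forecast of -12.0 kcal/mol for the reaction energy in electronic energy between the separate, relaxed molecules of the two sides at ωB97M-V/def2-TZVP//B3LYP-D3(BJ)/def2-SVP in the gas phase was 8.9 kcal/mol too low.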